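`CC(C)[C:2]1=[CH:1][CH2:8][C:4](=O)[O:9][C@H:5]1C>>CC(C)/[C:2]([CH:1]=[CH2:8])=[CH:5]\C.O=[C:4]=[O:9]`

`C[C@@H:5]1[O:9][C:4](=O)[CH2:8][CH:1]=[C:2]1Br>>C/[CH:5]=[C:2](\Br)[CH:1]=[CH2:8].O=[C:4]=[O:9]`

One class holds both reactions shown: taken from left to right as drawn, either one is a retro-hetero-Diels-Alder loss of carbon dioxide from a 3,6-dihydro-2-pyranone to a diene.

The single change between the two structures is the group on C2: an isopropyl group in the isopropyl member, a bromine atom in the bromo member. On the left-hand side of each reaction stands one molecule, a six-membered ring with one ring oxygen and a carbonyl group. On the right-hand side stand two molecules, a diene and carbon dioxide. Both reactions change the same bonds. C8-C4 breaks and C5-O9 breaks, and the ring is gone. C8-C1 rises to a double bond. C2-C5 rises to a double bond. O9-C4 rises to a double bond, and C4 and O9 now belong to carbon dioxide. C1-C2 drops to a single bond. The diene is the chain C8, C1, C2, C5, with a double bond at each end. The changed group sits on C2 on both sides, directly on an atom whose bonds change. On the left-hand side C2 stands next to C5, an end of a bond that breaks; on the right-hand side C2 is an inner atom of the diene.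

One definition serves both members: right-hand side less left-hand side, taken between the separate, relaxed molecules of the two sides; neither the kind of energy nor the medium changes: each number is an electronic reaction energy in the gas phase; a difference of 1.0 kcal/mol or less is too close to call; above that, the lower reaction energy is the more negative or less positive one; reactants and products keep the structures optimised at B3LYP-D3(BJ)/def2-SVP, at whichever level their energy is computed.

The isopropyl member has a reaction energy of 7.3 kcal/mol at B3LYP-D3(BJ)/def2-SVP, the bromo member one of 1.5 kcal/mol; the bromo member's reaction energy is the lower of the two, by 5.8 kcal/mol.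

Taken at B3LYP-D3(BJ)/def2-TZVP, the reaction energy is 1.2 kcal/mol in the isopropyl member's case and -4.6 kcal/mol in the bromo member's, so that the bromo member lies 5.8 kcal/mol lower.

The difference, the bromo member's reaction energy less the isopropyl member's, is what a formal exchange would cost or give: the bromo member's reaction forwards together with the isopropyl member's backwards.

The isopropyl member's reaction energy shifts by -6.1 kcal/mol between B3LYP-D3(BJ)/def2-SVP and B3LYP-D3(BJ)/def2-TZVP; the bromo member's shifts by -6.1 kcal/mol; the difference is -5.8 kcal/mol both times: unchanged to the tenth.

From 306 reactions of this class 387 pairs were formed and counted: one reaction energy shifts by 6.6 kcal/mol and a pair's difference by 0.3 kcal/mol (median sizes); in eight pairs out of ten the difference changes by 0.8 kcal/mol at most; for the 285 pairs that can be ranked at B3LYP-D3(BJ)/def2-SVP, the ranking at B3LYP-D3(BJ)/def2-TZVP is the same in 259, reversed in none and too close to call in 26; that count includes this pair.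

For a pair of the class that was not counted, the difference at B3LYP-D3(BJ)/def2-SVP serves as the estimate at B3LYP-D3(BJ)/def2-TZVP, to within 0.8 kcal/mol eight times out of ten; the ranking is kept in 259 of 285 ranked pairs; single reaction energies are shifted at least twice as much, 6.6 kcal/mol against 0.3 kcal/mol in the median; the 0.8 kcal/mol reflects how the differences scatter, not how accurate either level is.

The rule holds exactly here: the difference is the same to the tenth at both settings; at B3LYP-D3(BJ)/def2-SVP as at B3LYP-D3(BJ)/def2-TZVP, the lower reaction energy belongs to the bromo member.

How often such an estimate holds was counted on some computed cases of the class; for further cases it may hold less often.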